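`C[C@H:8](c1ccc([N+](=O)[O-])cc1)/[CH:6]=[CH:2]\[CH:5]=[CH2:3]`

A: The bonds to make and break are H8-C3, which forms, and H8-C8, which breaks, in the step `C[C@H:8](c1ccc([N+](=O)[O-])cc1)/[CH:6]=[CH:2]\[CH:5]=[CH2:3]>>C/[C:8](c1ccc([N+](=O)[O-])cc1)=[CH:6]/[CH:2]=[CH:5]\[CH3:3]`. The step drawn here, read from left to right, is a [1,5]-sigmatropic hydrogen shift.

B: Read the left side for me. What does C8 carry?

A: C8 carries H8, a methyl group, a nitrophenyl ring and the chain through C6. That chain runs on to C2, C5 and C3, and C3 is its methylene end.

B: And the right side?

A: C8 keeps its methyl group and its ring, and H8 has gone from it. C3 now holds the former H8 and stands as a methyl group at the far end of the chain.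

B: What happens to the carbon chain itself?

A: The double bonds shift. As drawn, C6-C2 and C5-C3 are double on the left, and C8-C6 and C2-C5 are double on the right. So C8-C6 rises to a double bond, C2-C5 rises to a double bond, C6-C2 drops to a single bond and C5-C3 drops to a single bond.

B: Open for now are the height of the climb, the place of the transition state and the timing of the changes at H8. On what footing do we talk about them?

A: The level is B3LYP-D3(BJ)/def2-SVP in the gas phase, the energies are given in electronic energy and a barrier is counted from the minimum at the reactant end of the path, unless something else is named. Also, by bond order is meant the Wiberg bond order in the IAO basis.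

B: Show me H8 with C8 and C3.

A: For H8 and its two partners, at 3% of the stretch of the path in which the bonds change, the electronic energy at B3LYP-D3(BJ)/def2-SVP in the gas phase is 11.6 kcal/mol above the minimum at the reactant end of the path, with H8-C3 at 2.02 Å (bond order 0.05), H8-C8 at 1.11 Å (0.86).

B: Where does the transition state lie?

A: The transition state comes at 53% of the stretch of the path in which the bonds change.

B: And judged by the bond changes themselves, what is it?

A: Judged by how far the bond changes have come at the transition state, 50% on average (under 40% early, over 60% late), the transition state is central; the per cent of the stretch says where it lies on the way, which is another measure.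

B: How high is that saddle?

A: The calculation gives a 30.6 kcal/mol barrier at B3LYP-D3(BJ)/def2-SVP in the gas phase, in electronic energy, above the minimum at the reactant end of the path. Beside it stands a 36.0 kcal/mol barrier at ωB97M-V/def2-TZVP//B3LYP-D3(BJ)/def2-SVP in the gas phase, in electronic energy, above the minimum at the reactant end of the path.

B: Do H8-C8 and H8-C3 change together, or one after the other?

A: Along the path H8-C8 and H8-C3 change together.

B: Take H8-C3 and H8-C8 once more, on the other side of the saddle.

A: On that side, at 73% of the stretch of the path in which the bonds change, the electronic energy at B3LYP-D3(BJ)/def2-SVP in the gas phase is 21.5 kcal/mol above the minimum at the reactant end of the path, with H8-C3 at 1.15 Å (bond order 0.80), H8-C8 at 1.80 Å (0.12). The point at 73% of that stretch is not the path's end: its energy stands 28.4 kcal/mol above the minimum at the product end of the path. The step has a reaction energy of -6.9 kcal/mol at B3LYP-D3(BJ)/def2-SVP in the gas phase, in electronic energy, between the minima at the two ends of the path.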